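Faced with `c1(-[c:7]2[n:1][n:8][c:3](C)[n:11][n:9]2)ccc(C(NCCN(N(N=O)O)CCN)=O)cc1.[C@H]12[CH:2]=[CH:6][C@H](C1)CC2>>O=NN(O)N(CCNC(=O)c1ccc([C@@:7]23[N:1]=[N:8][C@@:3]([N:11]=[N:9]2)([C@H:6]2[C@@H:2]3[C@H]3C[C@@H]2CC3)C)cc1)CCN`, the forecaster thought that the ring of the substrate would act as a diene through C3 and C7 and that the norbornene would answer through C2 and C6. The reaction is a cycloaddition of an alkene to a tetrazine, as far as the bicycle that still holds nitrogen.

In the substrate the six-membered ring runs C3, N8, N1, C7, N9, N11. C3 bears a methyl group, and C7 bears a benzene ring with an amide at its para position. The amide nitrogen carries a chain with further nitrogen and oxygen functions, and this chain stands on neither reacting carbon. In the norbornene, C2 and C6 are the two alkene carbons. C7-C2 and C3-C6 form between the two molecules, and C2-C6 drops to a single bond. The ring bonds C3-N8, C3-N11, N1-C7 and C7-N9 drop to single bonds, while N8-N1 and N9-N11 gain double-bond character. In the product C3 and C7 are bridgeheads joined by the bridges N8-N1, N9-N11 and C6-C2.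

The forecaster saw the drawings, the changing bonds, the method and what was asked, and no number. It reasoned that both new bonds would form in one concerted but slightly uneven event. The forecaster judged the norbornene to be fairly reactive on account of its pyramidalised alkene carbons. The forecaster assumed that the aryl group with its para amide would lower the acceptor orbital of the ring a little. It thought that the methyl group would raise that orbital slightly. The forecaster concluded that the ring would be a moderately activated diene. It expected dispersion and orbital attraction between the partners to offset much of the distortion cost. From these points it reasoned toward a figure for the barrier. The forecaster expected pyramidalising C7 to cost some conjugation with the aryl group and to bring contact with the norbornene. It expected C3 with its small methyl group to pyramidalise more easily. The forecaster concluded that C3-C6 should be slightly shorter than C7-C2 in the transition state.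

The structures and energies come from OrbMol v2, which is a neural network potential. The potential was trained to match ωB97M-V with def2-TZVPD. A small network taught on similar steps at the potential's target DFT level corrected both geometries and energies. In what comes next, energies are gas-phase electronic energy, measured from the isolated molecules. The computed step carries a barrier that comes to 8.6 kcal/mol. The blind guess of 7.0 kcal/mol for the barrier turned out 1.6 kcal/mol too low. For the whole step the computation yields a reaction energy that comes to -28.6 kcal/mol between the separate, relaxed molecules of the two sides. The path was followed from one initial conformer.

Now the bonds themselves. Bond orders (Wiberg) and charges stem from GFN2-xTB. The forming bonds stand at a bond order of 0.26 for C7-C2 at the saddle and a bond order of 0.30 for C3-C6. The alkene unit of the norbornene shows a bond order of 1.52 for C2-C6. Around C7 the ring of the substrate has a bond order of 1.26 for N1-C7 and a bond order of 1.21 for C7-N9. Around C3 the same ring has a bond order of 1.25 for C3-N8 and a bond order of 1.21 for C3-N11. The nitrogen bridges carry a bond order of 1.51 for N8-N1 and a bond order of 1.56 for N9-N11. The substrate has taken up electron density at the saddle point, and the norbornene has given up electron density at the transition state.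

The new bonds appear in the product with a C7-C2 distance of 1.56 Å at the end of the path and C3-C6 measuring 1.55 Å at the path's product end. The computed saddle point has C7-C2 measuring 2.20 Å. The forecast of 2.29 Å for C7-C2 ended up 0.09 Å too long. On the methyl-bearing side, the same structure has C3-C6 measuring 2.14 Å in the transition state. The guess of 2.22 Å for C3-C6 turned out 0.08 Å too long.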